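`N/[N:5]=[C:6](\O)[CH:8](N)[CH:9]=O`

C9-N5 is the bond to be made and C8-C9 the bond to be broken in the reaction `N/[N:5]=[C:6](\O)[CH:8](N)[CH:9]=O>>N[N:5]([CH:9]=O)/[C:6](O)=[CH:8]/N`. Steps of two public data sets, computed anew, with the same pattern of forming, breaking and order-changing bonds between the same elements make up its class. The reactant `N/[N:5]=[C:6](\O)[CH:8](N)[CH:9]=O` is an open chain of three carbon atoms, C6, C8 and C9, with N5 attached at the C6 end. N5 is joined to C6 by a double bond and carries an amino group. C6 also bears a hydroxyl group, which stands cis to that amino group across the double bond, and its third neighbour is C8. C8 is a saturated centre with four different substituents: one hydrogen, a second amino group, C6 and C9. C9 is the carbon of a formyl group, with one hydrogen and a double bond to its oxygen, and its link to the rest of the molecule is C8-C9. Along the chain, C9 stands three bonds from N5, through C8 and C6. The formyl group is the unit that changes its place, and it keeps its hydrogen and its oxygen. C8-C9 breaks, C9-N5 forms, C6-N5 drops to a single bond and C8-C6 rises to a double bond. No bond to hydrogen changes, and the two structures are isomers. Neither drawn molecule contains a ring. In the product `N/[CH:8]=[C:6](\O)[N:5](N)[CH:9]=O`, N5 bears three single bonds, to its amino group, to C6 and to the formyl carbon C9, and across the C8-C6 double bond the amino group on C8 stands trans to N5. At the saddle point the reacting atoms N5, C6, C8 and C9 form a ring of four atoms. Barriers from the minimum at the reactant end of the path, in electronic energy, in the gas phase, on geometries optimised at B3LYP-D3(BJ)/def2-SVP. -0.2 kcal/mol: by so much this step's barrier moves from M06-2X/def2-TZVP, 41.6 kcal/mol, to ωB97M-V/def2-TZVP, 41.4 kcal/mol. That move has a median of -0.1 kcal/mol in its class (282 steps computed alike) and runs from -0.8 kcal/mol to +1.0 kcal/mol in eight of ten: this step lies inside that span. A small median move, -0.1 kcal/mol: what counts on a next step of this class computed alike is the allowance, 1.1 kcal/mol around the barrier at M06-2X/def2-TZVP with the median added: it held in eight of ten or more of these steps. On this step itself 41.6 kcal/mol with the median added gives 41.5 kcal/mol, 0.1 kcal/mol from the 41.4 kcal/mol at ωB97M-V/def2-TZVP: within that allowance; taken as it is, the barrier at M06-2X/def2-TZVP misses that at ωB97M-V/def2-TZVP by 0.2 kcal/mol; this step is one of the 282 steps counted.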